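A: Every bond and every ring stays in place through this step, and one drawing serves for both ends: `[c:7]1(-[c:8]2[cH:4]c(cc[c:3]2[O:6]c2ccc(S(=O)(=O)Nc3nccs3)cc2C#N)Cl)[c:5](nc[s:1]1)[CH3:9]`.

B: The part that moves is the bond C7-C8, which joins the chlorinated benzene ring to the methyl-bearing thiazole ring. The ether oxygen O6 leads away to a second benzene ring with a nitrile and a sulfonamide arm, and that arm ends in another thiazole ring.

A: What happens here is a biaryl-type turn through the plane.

B: Of the four atoms beside the axis, C3 bears an ether oxygen, C4 bears a hydrogen, C5 bears a methyl group and S1 is bare.

A: Behind both energies and geometries stands OrbMol v2, a neural network potential.

B: The forecaster worked from the drawing and the motion alone.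

The forecaster took the methyl on C5 pressing against H4 as the main penalty of the flat passage, and reasoned that the thiazole ring splayed its outer bonds enough to soften that contact. S1 was pictured sitting tight against O6, with some repulsion between their electrons offset by a mild attraction, which left that contact about neutral or slightly costly. Opening the angles at C7 and C8 was counted as further relief. The forecaster judged the other flat form, with the methyl against the aryloxy oxygen, clearly worse, and took this passage as the easier one. A little conjugation recovered at planarity was thought to trim the barrier further. The start was pictured at a moderate twist, giving the methyl and the aryloxy group room, and the barrier was put at a modest figure.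

A: How high did the barrier come out?

B: Barriers start from the first minimum, in gas-phase electronic energy, if nothing else is said. The computation shows a barrier of 3.7 kcal/mol in electronic energy, alongside a free energy barrier of 5.1 kcal/mol at 298 K (low modes after Grimme).

A: The barrier comes from a single starting conformer.

B: The guess of 4.0 kcal/mol for the barrier in electronic energy lay 0.3 kcal/mol too high.

A: How do the two ends of the step compare?

B: The end lies at 0.4 kcal/mol in electronic energy against the start, which counts as level. In free energy at 298 K the end lies at 0.5 kcal/mol against the start.

A: Which atoms pass which?

B: At the saddle point C5 faces C4 and S1 faces C3. At the saddle point the torsion C5-C7-C8-C3 comes to -178°.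

A: How far does one ring turn against the other along the path?

B: The twist of one ring against the other is about 55° in the form it leaves, 1° in the transition state and about 60° in the form it reaches. The guess for the twist at the start, 52°, lay about 3° too narrow.

A: The potential approximates ωB97M-V with def2-TZVPD.

B: Now for the contacts between the rings. Where C5 passes C4, the nearest approach is H9···H4 at 2.06 Å. At the transition state, where S1 meets C3, S1···O6 is down to 2.68 Å.

A: What happens to the angle and the bond at the axis?

B: The angle C7-C8-C4 moves from 120° in the form it leaves to 122° at the saddle and to 120° in the form it reaches. C7-C8 moves from 1.47 Å through 1.48 Å in the transition structure to 1.47 Å.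

A: The passage with C5 facing C3 was not computed.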